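The reactant `O=[C:1]1[O:7][CH:3](O)[C:6]1=O` is a ring of four atoms: C1, O7, C3 and C6. C1 is the carbonyl carbon of the lactone and is joined to the ring oxygen O7. C3 carries a hydroxyl group and a hydrogen. C6 is a ketone carbon that stands between C1 and C3.

Which bonds have to go? The products are `O=[C:6]=[CH:3]O` and `O=[C:1]=[O:7]`. C1 and O7 leave as carbon dioxide, and C6 and C3 stay joined in the hydroxy ketene. C1-C6 breaks and C3-O7 breaks. C3-C6 rises to a double bond, and C1-O7 rises to a double bond. No bond forms.

What would one expect from these structures alone? The forecaster reasoned that the lone pair of the hydroxyl group should support positive charge growing at C3 as O7 departs. It thought that the fragment of C1 and O7 could carry the negative charge, so the carbon-oxygen bond of the ring should give way before the carbon-carbon bond. The forecaster pictured the second cleavage as coming on the way to the products, so the path should have a single transition state and no intermediate. The forecaster argued that two sigma bonds must be disrupted and that the relief of opening the ring could not pay for this. It reasoned that the hydroxyl group and the stability of carbon dioxide should take something off the cost. The transition state was expected to be central.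

Two conventions come before the numbers. For energies, unless something else is named, an energy here is an electronic energy at B3LYP-D3(BJ)/def2-SVP in the gas phase, and a barrier is counted from the minimum at the reactant end of the path. For the bonds, bond orders are Wiberg bond orders in the IAO basis.

Where do the two ring bonds stand near the reactant end? In the calculation, at 4% of the stretch of the path in which the bonds change the electronic energy at B3LYP-D3(BJ)/def2-SVP in the gas phase is 8.3 kcal/mol above the minimum at the reactant end of the path, with C1-C6 at 1.51 Å (bond order 0.88), C3-O7 at 1.69 Å (0.71).

The next thing to look at is the top of the climb, and again the two breaking bonds of the ring. There, at 61% of that stretch the energy is 41.7 kcal/mol, with C1-C6 at 1.74 Å (bond order 0.58), C3-O7 at 2.44 Å (0.08).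

How high is that top? The path's own level yields a barrier of 41.7 kcal/mol in electronic energy above the minimum at the reactant end of the path at B3LYP-D3(BJ)/def2-SVP in the gas phase. On the same geometries the second level gives a barrier of 47.8 kcal/mol in electronic energy above the minimum at the reactant end of the path at ωB97M-V/def2-TZVP//B3LYP-D3(BJ)/def2-SVP in the gas phase. As to the height, the blind forecast of 38.0 kcal/mol for the barrier in electronic energy above the minimum at the reactant end of the path at B3LYP-D3(BJ)/def2-SVP in the gas phase was 3.7 kcal/mol too low.

Do the two bonds go one after the other? The blind forecast that C3-O7 would change before C1-C6 along the path holds: along the path C3-O7 changes before C1-C6.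

Is there any stop on the way? Concerning the number of stages, the forecast that the path would run in one stage holds: the path runs in one stage.

Where on the path does the saddle point lie? The forecast that the transition state would be central does not hold: judged by how far the bond changes have come, the transition state is late.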